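Note to self, the step as drawn: `C[C@H]1[C@H](C(=O)N(C)C)[C@@H:1]2[CH:2]=[CH:3][C@H:5]1[C:4](=O)[O:6]2>>O=[C:4]=[O:6].C[C@H]1[C@H](C(=O)N(C)C)[CH:1]=[CH:2][CH:3]=[CH:5]1`. C1 carries the ring oxygen O6, and the ring carbon next to C1 bears the dimethylamide group. C5 carries the carbonyl carbon C4, and the ring carbon next to C5 bears the methyl group. Those two substituted carbons are bonded to each other, so the six-membered carbocycle runs through C1, C2, C3, C5 and both of them. C4 and O6 form the two-atom bridge across C1 and C5. Neither substituent stands on a reacting atom as drawn. Going to the right side, C5-C4 and C1-O6 break. C1-C2 and C5-C3 rise to double bonds, C3-C2 drops to a single bond, and O6-C4 rises to a double bond in the carbon dioxide that leaves.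

As drawn, from left to right, this step is a retro-Diels-Alder loss of carbon dioxide from the bicyclic adduct of a 2-pyrone and an alkene.

From these structures the forecaster reasoned that both bonds should go in one transition state, with six electrons moving in a cyclic array. It expected a thermally allowed path with no charge separation or radical character. The forecaster thought both substituents should have little electronic effect on the reacting centers. For the energy of the step, the forecaster reasoned that carbon dioxide and the conjugated diene should pay for the broken bonds. The strong carbon-oxygen bond should work against that gain. The forecaster concluded that the electronic energy should run downhill on balance.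

How high is the saddle point? The level is ωB97M-V/def2-TZVP//B3LYP-D3(BJ)/def2-SVP in the gas phase and the energies are given in electronic energy, unless something else is named; a barrier is counted from the reactant at its lowest located minimum. On that count the calculation gives a barrier of 38.4 kcal/mol in electronic energy above the reactant at its lowest located minimum at ωB97M-V/def2-TZVP//B3LYP-D3(BJ)/def2-SVP in the gas phase. The blind forecast of 30.0 kcal/mol for the barrier in electronic energy above the reactant at its lowest located minimum at ωB97M-V/def2-TZVP//B3LYP-D3(BJ)/def2-SVP in the gas phase came out 8.4 kcal/mol too low.

The minimum at the reactant end of the path is a starting point of its own, and from there the count shows a barrier of 38.3 kcal/mol in electronic energy above the minimum at the reactant end of the path at ωB97M-V/def2-TZVP//B3LYP-D3(BJ)/def2-SVP in the gas phase.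

Now the level of theory, with the geometries left alone. Keeping the structures of the saddle point and of the minima on both sides as B3LYP-D3(BJ)/def2-SVP gave them, the barrier in electronic energy above the reactant at its lowest located minimum in the gas phase is 31.2 kcal/mol at B3LYP-D3(BJ)/def2-SVP, 40.8 kcal/mol at M06-2X/6-31G(d), 38.8 kcal/mol at M06-2X/def2-TZVP, 36.2 kcal/mol at ωB97X-D/def2-TZVP and 38.4 kcal/mol at ωB97M-V/def2-TZVP. The shifts against the geometry's own level come one at a time. In electronic energy in the gas phase, the change from B3LYP-D3(BJ)/def2-SVP to M06-2X/6-31G(d)//B3LYP-D3(BJ)/def2-SVP raises the barrier, counted from the reactant at its lowest located minimum, by 9.6 kcal/mol. Likewise, in electronic energy in the gas phase, the change from B3LYP-D3(BJ)/def2-SVP to M06-2X/def2-TZVP//B3LYP-D3(BJ)/def2-SVP raises the barrier, counted from the reactant at its lowest located minimum, by 7.6 kcal/mol. And in electronic energy in the gas phase, the change from B3LYP-D3(BJ)/def2-SVP to ωB97X-D/def2-TZVP//B3LYP-D3(BJ)/def2-SVP raises the barrier, counted from the reactant at its lowest located minimum, by 5.0 kcal/mol.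

Last, where the step leads. The step has a reaction energy in electronic energy between the separate, relaxed molecules of the two sides at ωB97M-V/def2-TZVP//B3LYP-D3(BJ)/def2-SVP in the gas phase that comes to -1.3 kcal/mol. The blind forecast of -12.0 kcal/mol for the reaction energy in electronic energy between the separate, relaxed molecules of the two sides at ωB97M-V/def2-TZVP//B3LYP-D3(BJ)/def2-SVP in the gas phase came out 10.7 kcal/mol too low. The path has a reaction energy in electronic energy between the minima at the two ends of the path at ωB97M-V/def2-TZVP//B3LYP-D3(BJ)/def2-SVP in the gas phase that comes to -5.4 kcal/mol. It also has a reaction energy in electronic energy between the minima at the two ends of the path at B3LYP-D3(BJ)/def2-SVP in the gas phase that comes to -8.4 kcal/mol.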